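The drawing gives me most of what I need to start: `[N-:7]=[N+:9]=[CH2:1].O[C:4]#[CH:6]>>O[C:4]1=[CH:6][CH2:1][N:9]=[N:7]1`. One partner is diazomethane, `[CH2:1]=[N+:9]=[N-:7]`. Its C1 is a methylene end with two hydrogens, joined to the central nitrogen N9, which bears the formal plus charge, and the outer nitrogen N7 bears the formal minus charge. The other partner is the alkyne `[CH:6]#[C:4]O`. Its C4 carries the hydroxyl group and its C6 carries one hydrogen.

The drawn product, `O[C:4]1=[CH:6][CH2:1][N:9]=[N:7]1`, is a five-membered ring. Two bonds form to make it: C4-N7 and C1-C6. Going round the ring, C1 sits between N9 and C6, C6 between C1 and C4, and C4 between C6 and N7. In the same step C4-C6 drops to a double bond and C1-N9 drops to a single bond. N7-N9 is drawn double on both sides. C4 keeps its hydroxyl group, C6 its hydrogen and C1 its two hydrogens, and the formal charges of diazomethane are gone from the drawn product. For a synthetic chemist that is an attractive trade: two small molecules, one ring, and no atom lost.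

Now the path itself. What follows is electronic energy at B3LYP-D3(BJ)/def2-SVP in the gas phase wherever nothing else is named, with each barrier counted from the complex of the two partners, and by bond order is meant the Wiberg bond order in the IAO basis.

Look at the two pairs of atoms that must join, C4 with N7 and C1 with C6: at 3% of the stretch of the path in which the bonds change the electronic energy at B3LYP-D3(BJ)/def2-SVP in the gas phase is 13.0 kcal/mol above the complex of the two partners, with C4-N7 at 2.55 Å (bond order 0.06), C1-C6 at 2.60 Å (0.07).

Where does the transition state lie? The transition state lies at 28% of the stretch of the path in which the bonds change, and judged by how far the bond changes have come, the transition state is early.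

How high does it stand? The climb to it is a 20.0 kcal/mol barrier in electronic energy above the complex of the two partners at B3LYP-D3(BJ)/def2-SVP in the gas phase. Right beside that stands a 20.4 kcal/mol barrier in electronic energy above the complex of the two partners at ωB97M-V/def2-TZVP//B3LYP-D3(BJ)/def2-SVP in the gas phase.

Do the two new bonds change together or one after the other? Along the path the bonds change in one stage. C4-N7 reaches half of its change at 52% of the stretch of the path in which the bonds change, and C1-C6 reaches half of its change at 42% of that stretch.

Back to C4-N7 and C1-C6: at 73% of the stretch of the path in which the bonds change the electronic energy at B3LYP-D3(BJ)/def2-SVP in the gas phase is 21.5 kcal/mol below the complex of the two partners, with C4-N7 at 1.86 Å (bond order 0.76), C1-C6 at 1.76 Å (0.90).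

At 73% of that stretch the path is not yet at its end: the energy there lies 36.7 kcal/mol above the minimum at the product end of the path. The calculation gives a reaction energy in electronic energy between the minima at the two ends of the path at B3LYP-D3(BJ)/def2-SVP in the gas phase that comes to -58.2 kcal/mol.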